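The bonds to be broken in `CC(C)Oc1ccc(-[c:8]2[n:1][n:9][n:2](C)[n:7]2)o1>>CC(C)Oc1ccc([C:8]#[N+:7][N-:2]C)o1.[N:1]#[N:9]` are C8-N1 and N2-N9, and no new connection appears between atoms that were apart at the start. The reactant `CC(C)Oc1ccc(-c2nnn(C)n2)o1` holds a five-membered ring of one carbon and four nitrogen atoms, and a second five-membered ring, a furan of four carbons and one oxygen, is joined to it by a single bond. The products are `C[N-][N+]#Cc1ccc(OC(C)C)o1`, in which the furan ring carries a chain with two formal charges, and `N#N`, dinitrogen. The step drawn here, read from left to right, is a loss of dinitrogen from a 2,5-disubstituted tetrazole to a nitrile imine.

Going round the tetrazole ring from its carbon, the atoms run C8, N1, N9, N2, N7 and back to C8. Every atom of that ring belongs to a bond that changes in this step. C8 bears the furan ring, joined through one of the two furan carbons bonded to the furan oxygen. The other of those two carbons carries an isopropoxy group, so both carbons next to the furan oxygen are substituted. The isopropoxy oxygen links that furan carbon to a carbon bearing two methyl groups. N2 bears a methyl group and is the one ring nitrogen with a substituent. N1 and N9 are neighbours in the ring, and neither carries a group. C8-N1 breaks on one side of that pair and N2-N9 breaks on the other, so the pair leaves the ring as a unit. N9-N1 rises to a triple bond in the departing dinitrogen. What remains of the ring is the chain C8, N7, N2, with N7 in the middle. C8 keeps its furan carbon and N7 as neighbours, and N2 keeps its methyl carbon and N7. C8-N7 rises to a triple bond as drawn, N7 carries a positive formal charge and N2 a negative one. The step thus turns one molecule into two, with C8 and N2 as the ends of the chain that stays behind.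

A bond's progress is the share made of its change in Wiberg bond order from end to end of the path; the energies, electronic, in the gas phase, at B3LYP-D3(BJ)/def2-SVP, count from the minimum at the reactant end of the path. The barrier comes to 42.5 kcal/mol, the reaction energy to +20.2 kcal/mol. The saddle point has C8-N1 at 1.79 Å (bond order 0.55) and N2-N9 at 2.05 Å (bond order 0.40). At the saddle point the two breaking bonds have come 64% of their way on the mean; its class, 256 steps computed alike, has a median of 68%, with eight of ten from 67% to 70%: this step lies under the lower end of that span. Cut in two at their median reaction energy, +19.1 kcal/mol, these steps stand so: the less uphill half has its saddle points at a median of 68%, the other half at 68%: within a point of each other: in this class the two halves do not part; this step is of the more uphill half. Its class beside two others computed alike, in the order of their median reaction energies; each gives that median and the median of how far the bonds have come at the saddle points: a gas-phase insertion of a singlet carbene into the O-H bond of a single alcohol molecule, 84 steps: -62.1 kcal/mol, 50%; a 1,3-dipolar cycloaddition of a nitrile sulfide to a carbonyl group, 56 steps: -23.5 kcal/mol, 32%; this step's class, 256 steps: +19.1 kcal/mol, 68%. In this step's class the bonds have come within 2 points of the class's median in eight of ten or more of the steps: so much to allow for on a next step of the class. At the more reliable ωB97M-V/def2-TZVP the median reaction energy for the 1,3-dipolar cycloaddition of a nitrile sulfide to a carbonyl group would be about -36 kcal/mol in place of -23.5 kcal/mol.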